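Let us put `CC[C@@H:3]1[CH:8]=[CH:5][CH:1]=[CH:9]1>>CC[C:3]1=[CH:8][CH:5]=[CH:1][CH2:9]1` on the whiteboard and begin where the forecaster begins. The forecaster reasoned that this would be a hydrogen shift across a five-membered ring that stays whole. It pictured the hydrogen swinging over one edge of the ring, since the carbon it leaves and the carbon it reaches were seen to be bonded neighbours. The forecaster expected the hydrogen to stand roughly midway between the two carbons at the top of the path, and it expected both partial bonds to be stretched beyond a normal bond to hydrogen. The forecaster thought that the forming contact should be slightly the more stretched of the two. The forecaster judged that the two ring carbons would be chemically alike, so the transition state should be central. For the height of the climb, the forecaster argued that a shift of this kind should be accessible near room temperature over hours, and it expected the rigid ring to add next to nothing on the way up.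

Now we read the drawing ourselves. In `CC[C@@H:3]1[CH:8]=[CH:5][CH:1]=[CH:9]1` the saturated ring carbon C3 carries the ethyl group and H3. In `CC[C:3]1=[CH:8][CH:5]=[CH:1][CH2:9]1` the former H3 sits on C9 and the ethyl group stands on a doubly bonded carbon. H3-C3 breaks and H3-C9 forms. C3-C8 rises to a double bond, and so does C5-C1. C8-C5 drops to a single bond, and so does C1-C9. Six bonds change in this single step.

Where does the hydrogen stand at the saddle point? We start from H3-C3 at 1.11 Å at the reactant end of the path. The calculation then gives H3-C9 at 1.32 Å and H3-C3 at 1.31 Å at the transition state. Before we talk about bond orders, one convention for the board: charges are IAO charges and bond orders are Wiberg bond orders in the IAO basis, at B3LYP-D3(BJ)/def2-SVP. For the two contacts of the hydrogen the calculation gives H3-C3 with a bond order of 0.44 at the transition state and H3-C9 with a bond order of 0.44. Around the ring we find C3-C8 with a bond order of 1.34, C8-C5 with a bond order of 1.46 and C5-C1 with a bond order of 1.45. The remaining ring bond that changes appears as C1-C9 with a bond order of 1.38. As a gauge of progress, on average the two forming and breaking bonds stand at 49% of their change in bond order. The calculation also gives a synchronicity of 0.95 at the transition state, and along the path the bonds change in one stage.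

How high is the climb? Another convention for the board: energies are given in free energy (harmonic, 1 atm) at M06-2X/def2-SVP//B3LYP-D3(BJ)/def2-SVP in the gas phase, unless something else is named, and a barrier is counted from the minimum at the reactant end of the path. The calculation gives a barrier of 20.2 kcal/mol in free energy (harmonic, 1 atm) above the minimum at the reactant end of the path at M06-2X/def2-SVP//B3LYP-D3(BJ)/def2-SVP in the gas phase. Across the step it gives a reaction energy of -3.8 kcal/mol in free energy (harmonic, 1 atm) between the minima at the two ends of the path at M06-2X/def2-SVP//B3LYP-D3(BJ)/def2-SVP in the gas phase.

Now we go through the guesses one at a time. On the forming contact, the blind forecast of 1.44 Å for H3-C9 at the transition state came out 0.12 Å too long, which counts as a hit. On the breaking contact, the forecast of 1.40 Å for H3-C3 came out 0.09 Å too long, which counts as a hit. On the place of the saddle point along the path, the blind forecast that the transition state would be central holds: this is a central transition state. On the climb, the blind forecast of 26.0 kcal/mol for the barrier in free energy (harmonic, 1 atm) above the minimum at the reactant end of the path at M06-2X/def2-SVP//B3LYP-D3(BJ)/def2-SVP in the gas phase came out 5.8 kcal/mol too high.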